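Let us begin with what the forecaster could see, and what it could not. It saw the two structures, the bonds that change, the level, the medium and what was asked. It saw no number of the calculation. You get the same drawing: `C/[N:3]=[N+:5](\C)[N-:9]c1ccc(Br)cc1.C[C:4]#[CH:6]>>C[N:3]1[N:5](C)[N:9](c2ccc(Br)cc2)[C:4](C)=[CH:6]1`.

The step drawn here, read from left to right, is a 1,3-dipolar cycloaddition of an azimine to an alkyne. Partner A is `C/[N:3]=[N+:5](\C)[N-:9]c1ccc(Br)cc1`, which bears N3, N5 and N9, and partner B is `[CH:6]#[C:4]C`, which bears C4 and C6.

Read the chain in partner A from one end. N3 carries a methyl group and is drawn with a double bond to N5. N5 carries another methyl group and a formal positive charge. N9 carries a formal negative charge and the bromophenyl ring. In partner B, C4 bears a methyl group, C6 bears a hydrogen, and a triple bond joins the two. Which bonds must form? Two of them, N3-C6 and N9-C4, and they close a five-membered ring. In the drawn product N3-N5 drops to a single bond, and a double bond joins C4 and C6.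

Here is what the forecaster made of these structures. The forecaster reasoned that the nitrogen end bearing the aryl ring would be electron-rich. It expected partner A to act as the nucleophile and partner B as the electrophile. It judged that partner B would be a poor electrophile since its methyl group would push electron density into the triple bond. The forecaster thought that this would keep the barrier up. It reasoned that azimines would be reactive dipoles and that the bent shape of partner A would be ready for the ring. The forecaster inferred a barrier from that balance.

What about the two new bonds? The forecaster reasoned that N3 would bond to the terminal carbon C6, which should carry the larger frontier coefficient of the alkyne. It argued that N9 would have to reach the methyl-bearing carbon C4 with the aryl group in tow. It expected N3-C6 to be the more developed bond and N9-C4 to lag, and it guessed a length for each. And the look of the transition state? The forecaster reasoned that the forming bonds would still be long and the alkyne only modestly bent. It concluded that the transition state would be central.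

Now turn to the calculation. The path runs in one stage, and the saddle point carries a single imaginary frequency of 408i cm-1. What moves in that mode? N3-C6 makes up 60% of the stretching of the two forming bonds in the imaginary mode, and N9-C4 makes up 40% of the stretching of the two forming bonds in the imaginary mode.

How long are the new bonds at the saddle point? The optimised structure has an N3-C6 distance of 2.00 Å at the transition state. The forecast of 2.15 Å for N3-C6 is 0.15 Å longer than the calculated value and counts as a hit. For the other new bond you find an N9-C4 distance of 2.24 Å. The forecast of 2.35 Å for N9-C4 is 0.11 Å longer than the calculated value and counts as a hit. Once the ring has closed, it carries an N3-C6 distance of 1.40 Å at the product end of the path and an N9-C4 distance of 1.46 Å.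

How high is the climb to that saddle point? Barriers are counted from the complex of the two partners; unless something else is named they are given in electronic energy with zero-point energy, in the gas phase, at ωB97M-V/def2-TZVP//B3LYP-D3(BJ)/def2-SVP. Across the whole path you have a reaction energy in electronic energy with zero-point energy between the minima at the two ends of the path at ωB97M-V/def2-TZVP//B3LYP-D3(BJ)/def2-SVP in the gas phase that comes to -45.5 kcal/mol. The climb itself comes out as a barrier of 24.4 kcal/mol in electronic energy with zero-point energy above the complex of the two partners at ωB97M-V/def2-TZVP//B3LYP-D3(BJ)/def2-SVP in the gas phase. The blind forecast of 16.0 kcal/mol for the barrier in electronic energy with zero-point energy above the complex of the two partners at ωB97M-V/def2-TZVP//B3LYP-D3(BJ)/def2-SVP in the gas phase lies 8.4 kcal/mol under the calculated value.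

Last, how far have the bonds come at the saddle point? By bond order is meant the Wiberg bond order in the IAO basis, by charge the IAO charge, at B3LYP-D3(BJ)/def2-SVP. Look at the new bonds and you find N3-C6 with a bond order of 0.41 at the transition state and N9-C4 with a bond order of 0.30. Among the bonds of the partners you meet N3-N5 with a bond order of 1.29, N5-N9 with a bond order of 1.27 and C6-C4 with a bond order of 2.43. Measured against the whole path, N3-C6 stands at 38% of its change in bond order, and N9-C4 stands at 31% of its change in bond order. The two forming bonds have made 34% of their change in bond order on average. What, then, is the look of the transition state? The blind forecast that the transition state would be central does not hold: the transition state is early.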